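The bonds to be made in `CC[N+:9](=[CH2:6])[O-:4].COC(=O)OC[C:2]#[CH:3]>>CC[N:9]1[CH2:6][C:2](COC(=O)OC)=[CH:3][O:4]1` are C6-C2 and O4-C3. C6 is the methylene carbon on the nitrogen of `[CH2:6]=[N+:9]([O-:4])CC`, and O4 is the oxygen on that same nitrogen, N9, which also bears the ethyl group and the formal positive charge, while O4 bears the formal negative charge. In `[CH:3]#[C:2]COC(=O)OC` the two carbons of the triple bond carry different groups: C3 is the terminal carbon with its hydrogen, and C2 carries the methylene group that links the alkyne to the methyl carbonate. No bond is drawn as cut outright: C6-N9 drops to a single bond, and C2-C3, a triple bond on the left, stands as a double bond on the right. The two formal charges are gone in `CC[N:9]1[CH2:6][C:2](COC(=O)OC)=[CH:3][O:4]1`, where N9, C6, C2, C3 and O4 stand in a five-membered ring, N9 keeps the ethyl group and C2 keeps the carbonate side chain. The step drawn here, read from left to right, is a 1,3-dipolar cycloaddition of a nitrone to an alkyne.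

The search for the saddle point and for the minima on both sides was done once, at B3LYP-D3(BJ)/def2-SVP, and at that saddle point the reacting atoms form a ring of five atoms. Every other level in this paragraph is a single point on those geometries. How high does the barrier come out at each level? What reaction energy goes with it? And how far does each barrier lie from the one at the level of the geometry? Here the level is B3LYP-D3(BJ)/def2-SVP in the gas phase, energies are told in electronic energy and a barrier is measured from the separated molecules, save where something else is named. The starting figure for the step is a barrier of 5.7 kcal/mol in electronic energy above the separated molecules at B3LYP-D3(BJ)/def2-SVP in the gas phase. Between its two ends lies a -53.6 kcal/mol reaction energy in electronic energy between the separate, relaxed molecules of the two sides at B3LYP-D3(BJ)/def2-SVP in the gas phase.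

The single points begin with two levels that share one functional and differ in basis set. The first of the pair gives a barrier of 10.8 kcal/mol in electronic energy above the separated molecules at M06-2X/6-311+G(d,p)//B3LYP-D3(BJ)/def2-SVP in the gas phase. For the two ends of the step it gives a -51.6 kcal/mol reaction energy in electronic energy between the separate, relaxed molecules of the two sides at M06-2X/6-311+G(d,p)//B3LYP-D3(BJ)/def2-SVP in the gas phase. Going from B3LYP-D3(BJ)/def2-SVP to M06-2X/6-311+G(d,p)//B3LYP-D3(BJ)/def2-SVP, in electronic energy in the gas phase, raises the barrier, counted from the separated molecules, by 5.1 kcal/mol.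

For the second of the pair the saddle point comes with a barrier of 12.4 kcal/mol in electronic energy above the separated molecules at M06-2X/def2-TZVP//B3LYP-D3(BJ)/def2-SVP in the gas phase. The two ends of the step are separated by a -50.0 kcal/mol reaction energy in electronic energy between the separate, relaxed molecules of the two sides at M06-2X/def2-TZVP//B3LYP-D3(BJ)/def2-SVP in the gas phase. Going from B3LYP-D3(BJ)/def2-SVP to M06-2X/def2-TZVP//B3LYP-D3(BJ)/def2-SVP, in electronic energy in the gas phase, raises the barrier, counted from the separated molecules, by 6.7 kcal/mol.

The last single point gives a barrier of 11.9 kcal/mol in electronic energy above the separated molecules at ωB97X-D/6-311+G(d,p)//B3LYP-D3(BJ)/def2-SVP in the gas phase. The two ends of the step come with a -51.5 kcal/mol reaction energy in electronic energy between the separate, relaxed molecules of the two sides at ωB97X-D/6-311+G(d,p)//B3LYP-D3(BJ)/def2-SVP in the gas phase. Going from B3LYP-D3(BJ)/def2-SVP to ωB97X-D/6-311+G(d,p)//B3LYP-D3(BJ)/def2-SVP, in electronic energy in the gas phase, raises the barrier, counted from the separated molecules, by 6.2 kcal/mol.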